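`COC(=O)[C:3]1=[CH:9][CH:7]=[CH:1][CH2:2][S:5]1>>COC(=O)[C:3](/[CH:9]=[CH:7]\[CH:1]=[CH2:2])=[S:5]`

`Brc1ccc([C:3]2=[CH:9][CH:7]=[CH:1][CH2:2][S:5]2)cc1>>Brc1ccc([C:3](/[CH:9]=[CH:7]\[CH:1]=[CH2:2])=[S:5])cc1`

The pair shown is made of two reactions of a single class: from left to right as drawn, a six-electron ring opening of a 2H-thiopyran, in which the bond from sulfur to the saturated ring carbon breaks, to an open-chain thiocarbonyl compound with a cis middle double bond each time.

The one change between the two drawings is the group on C3: a methoxycarbonyl group in the methoxycarbonyl member, a 4-bromophenyl group in the 4-bromophenyl member. The left-hand side of each reaction is a six-membered ring holding one sulfur atom. In ring order its atoms are S5, C3, C9, C7, C1 and C2, and C2 is the saturated carbon. The right-hand side of each is an open chain: S5 is the thiocarbonyl sulfur at one end, on C3, and C2 is the methylene at the other end. The same bonds change in both members. S5-C2 breaks, and the ring is open. S5-C3 rises to a double bond, C2-C1 rises to a double bond, and C7-C9 rises to a double bond. C1-C7 drops to a single bond, and C9-C3 drops to a single bond. The group stands on C3 on both sides, directly on an atom whose bonds change. In the methoxycarbonyl member, the carbonyl carbon of the ester is the atom bonded to C3. In the 4-bromophenyl member, a carbon of the phenyl ring is bonded to C3, and the bromine sits on the carbon opposite it in that ring.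

The reaction energies compared are electronic ones, for the gas phase; for both members the reaction energy is taken between the reactant and the product, each at its lowest located minimum, right-hand side less left-hand side; a difference of 1.0 kcal/mol or less is too close to call; above that, the lower reaction energy is the more negative or less positive one; the same structures, those optimised at B3LYP-D3(BJ)/def2-SVP, are used at both levels.

At M06-2X/def2-TZVP the methoxycarbonyl member shows a reaction energy of 24.2 kcal/mol, the 4-bromophenyl member one of 18.7 kcal/mol; the 4-bromophenyl member's reaction energy is the lower of the two, by 5.5 kcal/mol.

At ωB97M-V/def2-TZVP, 25.3 kcal/mol is computed as the reaction energy of the methoxycarbonyl member, 19.3 kcal/mol as that of the 4-bromophenyl member, so that the 4-bromophenyl member lies 6.0 kcal/mol lower.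

The 4-bromophenyl member's reaction energy less the methoxycarbonyl member's equals the energy of an exchange on paper, in which the 4-bromophenyl member's reaction runs forwards and the methoxycarbonyl member's backwards.

The step from M06-2X/def2-TZVP to ωB97M-V/def2-TZVP changes the reaction energy of the methoxycarbonyl member by +1.1 kcal/mol and that of the 4-bromophenyl member by +0.6 kcal/mol; with its sign, the difference is -5.5 kcal/mol before and -6.0 kcal/mol after the change, 0.5 kcal/mol apart.

The count for this class covers 263 pairs built from 242 reactions: signs aside, the median is 1.4 kcal/mol for a reaction energy's shift and 0.3 kcal/mol for a difference's change, and 0.5 kcal/mol bounds the change in eight pairs out of ten; for the 221 pairs that can be ranked at M06-2X/def2-TZVP, the ranking at ωB97M-V/def2-TZVP is the same in 217, reversed in none and too close to call in 4; that count includes this pair.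

Looking ahead to the next pair of this class, the difference at ωB97M-V/def2-TZVP can be put equal to the one at M06-2X/def2-TZVP, a rule that is off by 0.5 kcal/mol or less eight times out of ten; of the 221 ranked pairs the ranking survives in 217; the 0.3 kcal/mol of a difference compares with 1.4 kcal/mol for a reaction energy on its own: at least double; agreement between the two settings is counted; the accuracy of either level is a separate matter.

The rule, applied to this pair, misses by 0.5 kcal/mol, within the 0.5 kcal/mol allowed; and the 4-bromophenyl member keeps the lower reaction energy from M06-2X/def2-TZVP to ωB97M-V/def2-TZVP.

How often such an estimate holds was counted on some computed cases of the class; for further cases it may hold less often.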